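The bonds to be changed in `C=C1[CH-:4][C:2](=[CH2:9])[NH2+:8]1>>C=C([CH:4]=[C:2]=[CH2:9])[NH2:8]` are C2-N8, which breaks, and C2-C4, which rises to a double bond. The class of this step gathers steps that start from one molecule, drawn from a public data set and recomputed alike, in each of which, as here, a carbon-nitrogen bond breaks and a carbon-carbon single bond becomes a double bond. For the class it counts which bonds change and which of them share an atom, nothing else in the molecule; no member has more than 10 non-hydrogen atoms. The reactant is a four-membered ring of N8, C2, C4 and one unlabelled carbon. N8 carries two hydrogens and the formal positive charge, and it is bonded to C2 and to the unlabelled ring carbon. C4 carries one hydrogen and the formal negative charge, and it lies between C2 and the unlabelled ring carbon. C2 bears no hydrogen: its three neighbours are N8, C4 and the methylene end C9, which is joined to it by an exocyclic double bond. The unlabelled ring carbon carries a methylene group of its own, also by an exocyclic double bond. In the product the ring is open and the molecule is an open chain with no formal charges: C2 now bears two double bonds, one to C4 and one to C9, and has no third neighbour, while N8 is a neutral amino group on the unlabelled carbon. Counted from the minimum at the reactant end of the path: electronic energies, gas phase, geometries from B3LYP-D3(BJ)/def2-SVP throughout. +1.1 kcal/mol: by so much this step's barrier moves from B3LYP-D3(BJ)/def2-SVP, 8.8 kcal/mol, to ωB97M-V/def2-TZVP, 9.9 kcal/mol. In its class, 87 steps computed alike, the same change comes to +2.2 kcal/mol in the median and to between +0.6 kcal/mol and +4.3 kcal/mol in eight of ten: this step lies inside that span. For a next step of this class computed alike, add the class's median to its barrier at B3LYP-D3(BJ)/def2-SVP and allow 2.1 kcal/mol either way for the barrier at ωB97M-V/def2-TZVP: of the steps counted, eight of ten or more bear that out. Two distances for this step: 1.1 kcal/mol between its barriers at B3LYP-D3(BJ)/def2-SVP and at ωB97M-V/def2-TZVP as they stand, 1.1 kcal/mol once the median is added (11.0 kcal/mol): the latter is within the allowance. This step belongs to the 87 steps counted.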